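I look at the drawing: `CCC[C:4]#[N+:3][S-:2].CCC[C:6]#[N:5]>>CCC[c:4]1[n:3][s:2][c:6](CCC)[n:5]1`. A propyl chain sits on C4. C4 is triple-bonded to N3, N3 carries the positive charge, and S2 on N3 carries the negative charge. The second molecule has a propyl chain on C6, and C6 is triple-bonded to N5. Two bonds form, C4-N5 and S2-C6. The product ring has five atoms: S2, N3, C4, N5 and C6. Each propyl chain stays where it was, on C4 and on C6.

The step drawn here, read from left to right, is a 1,3-dipolar cycloaddition of a nitrile sulfide to a cyano group.

One saddle point lies between these two molecules and this ring. How high is it? Which kind of energy do I quote it in? From which zero do I count? How many values can one saddle point carry?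

I fix the reference now: unless the sentence names something else, read every energy as electronic energy at ωB97M-V/def2-TZVP on geometries from B3LYP-D3(BJ)/def2-SVP in the gas phase and every barrier as measured from the separated molecules. The calculation puts this step at a barrier of 6.9 kcal/mol above the separated molecules, in electronic energy at ωB97M-V/def2-TZVP//B3LYP-D3(BJ)/def2-SVP in the gas phase.

Zero-point energy is the vibrational energy a molecule keeps even in its lowest vibrational state. I bring that term in. The step now has a barrier of 7.7 kcal/mol above the separated molecules, in electronic energy with zero-point energy at ωB97M-V/def2-TZVP//B3LYP-D3(BJ)/def2-SVP in the gas phase. As a shift, going from electronic energy to electronic energy with zero-point energy at B3LYP-D3(BJ)/def2-SVP in the gas phase moves the barrier, counted from the separated molecules, by 0.8 kcal/mol: the two values count as about the same.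

Enthalpy is the next kind. Here the step has a barrier of 7.3 kcal/mol above the separated molecules, in enthalpy at ωB97M-V/def2-TZVP//B3LYP-D3(BJ)/def2-SVP in the gas phase.

Then I turn to free energy. The saddle point carries a barrier of 20.0 kcal/mol above the separated molecules, in free energy (harmonic, 1 atm) at ωB97M-V/def2-TZVP//B3LYP-D3(BJ)/def2-SVP in the gas phase. Put as a shift, going from electronic energy to free energy (harmonic, 1 atm) at B3LYP-D3(BJ)/def2-SVP in the gas phase raises the barrier, counted from the separated molecules, by 13.1 kcal/mol.

The treatment of low modes is the next choice. Treated that way, the step has a barrier of 20.9 kcal/mol above the separated molecules, in free energy (low modes after Grimme, 1 atm) at ωB97M-V/def2-TZVP//B3LYP-D3(BJ)/def2-SVP in the gas phase.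

The standard state is the last choice. With the harmonic treatment I get a barrier of 18.1 kcal/mol above the separated molecules, in free energy (harmonic, 1 M) at ωB97M-V/def2-TZVP//B3LYP-D3(BJ)/def2-SVP in the gas phase. The same change on the low-mode value gives a barrier of 19.0 kcal/mol above the separated molecules, in free energy (low modes after Grimme, 1 M) at ωB97M-V/def2-TZVP//B3LYP-D3(BJ)/def2-SVP in the gas phase.

Now I follow the step to its end. The step shows a -40.7 kcal/mol reaction energy between the minima at the two ends of the path, in electronic energy at B3LYP-D3(BJ)/def2-SVP in the gas phase. It also shows a -46.1 kcal/mol reaction energy between the minima at the two ends of the path, in electronic energy at ωB97M-V/def2-TZVP//B3LYP-D3(BJ)/def2-SVP in the gas phase.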